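The reaction as drawn is `CC(C)/[CH:6]=[S+:2]/[O-:4].c1coc(C[C:9]#[CH:8])n1>>CC(C)[C@H:6]1[S:2][O:4][C:9](Cc2ncco2)=[CH:8]1`. An isopropyl group sits on C6, which also bears one hydrogen and is double-bonded to S2. S2 carries the formal positive charge and O4 the formal negative one. On the other partner, C8 is the terminal carbon of the triple bond and bears a hydrogen. C9 bears a methylene group, and that methylene group links the triple bond to the oxazole ring. Two bonds form, C6-C8 and O4-C9. C6-S2 drops to a single bond. The product holds a five-membered ring of C6, S2, O4, C9 and C8, with a double bond between C8 and C9.

The step drawn here, read from left to right, is a 1,3-dipolar cycloaddition of a sulfine (a thiocarbonyl oxide) to an alkyne.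

The forecaster reasoned that sulfines were soft, weak dipoles and that an unactivated alkyne was a mediocre dipolarophile. From these structures one would then expect a barrier typical of an unaccelerated dipolar cycloaddition. The forecaster argued that losing the triple bond and the weak carbon-sulfur pi bond should make the step clearly favourable. It expected the weak sulfur-oxygen single bond of the ring to keep the release of energy moderate. It also expected some lost charge delocalization in the sulfine to work the same way.

For what follows, energies are given in electronic energy at ωB97M-V/def2-TZVP//B3LYP-D3(BJ)/def2-SVP in the gas phase, unless something else is named, and a barrier is counted from the separated molecules. The calculation finds a 20.1 kcal/mol barrier in electronic energy above the separated molecules at ωB97M-V/def2-TZVP//B3LYP-D3(BJ)/def2-SVP in the gas phase. The blind forecast of 21.0 kcal/mol for the barrier in electronic energy above the separated molecules at ωB97M-V/def2-TZVP//B3LYP-D3(BJ)/def2-SVP in the gas phase was 0.9 kcal/mol too high, which counts as a hit.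

The separated molecules are one zero for the count, and the complex that the two partners form is another. From that complex the count yields a 26.2 kcal/mol barrier in electronic energy above the complex of the two partners at ωB97M-V/def2-TZVP//B3LYP-D3(BJ)/def2-SVP in the gas phase. The distance between these two zeros can also be stated at the level that supplied the geometries. Counted from the complex of the two partners the barrier in electronic energy at B3LYP-D3(BJ)/def2-SVP in the gas phase is 10.5 kcal/mol higher than counted from the separated molecules. The depth of the complex is no sharp number here: in a double-zeta basis close partners borrow each other's basis functions, and that lowers both the complex and the transition state by a few kcal/mol against the separated molecules.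

The level of theory is the next thing to vary, and the structures stay as they are. In that comparison, keeping the structures of the saddle point and of the minima on both sides as B3LYP-D3(BJ)/def2-SVP gave them, the barrier in electronic energy above the separated molecules in the gas phase is 9.2 kcal/mol at B3LYP-D3(BJ)/def2-SVP, 14.5 kcal/mol at ωB97X-D/def2-SVP, 23.1 kcal/mol at ωB97X-D/def2-TZVP and 20.1 kcal/mol at ωB97M-V/def2-TZVP. Each range-separated result can also be set against the level of the geometries. Set against B3LYP-D3(BJ)/def2-SVP, ωB97X-D/def2-SVP//B3LYP-D3(BJ)/def2-SVP raises the barrier, counted from the separated molecules, by 5.3 kcal/mol, both in electronic energy in the gas phase. Set against B3LYP-D3(BJ)/def2-SVP, ωB97X-D/def2-TZVP//B3LYP-D3(BJ)/def2-SVP raises the barrier, counted from the separated molecules, by 13.9 kcal/mol, both in electronic energy in the gas phase.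

Continuum solvent models enter last, with each of two media treated in two ways. Going from the gas phase to a conductor-like polarizable continuum model of acetonitrile at B3LYP-D3(BJ)/def2-SVP, in electronic energy, raises the barrier, counted from the separated molecules, by 2.2 kcal/mol, and going from the gas phase to the SMD (solvation model based on density) continuum model of acetonitrile at B3LYP-D3(BJ)/def2-SVP, in electronic energy, raises the barrier, counted from the separated molecules, by 1.9 kcal/mol. Likewise, going from the gas phase to a conductor-like polarizable continuum model of toluene at B3LYP-D3(BJ)/def2-SVP, in electronic energy, raises the barrier, counted from the separated molecules, by 1.3 kcal/mol, and going from the gas phase to the SMD (solvation model based on density) continuum model of toluene at B3LYP-D3(BJ)/def2-SVP, in electronic energy, raises the barrier, counted from the separated molecules, by 1.5 kcal/mol.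

The step leads to the ring drawn at the outset. The path ends with a reaction energy in electronic energy between the minima at the two ends of the path at B3LYP-D3(BJ)/def2-SVP in the gas phase that comes to -59.1 kcal/mol. The calculation also yields a reaction energy in electronic energy between the minima at the two ends of the path at ωB97M-V/def2-TZVP//B3LYP-D3(BJ)/def2-SVP in the gas phase that comes to -49.7 kcal/mol. The separate molecules show a reaction energy in electronic energy between the separate, relaxed molecules of the two sides at ωB97M-V/def2-TZVP//B3LYP-D3(BJ)/def2-SVP in the gas phase that comes to -56.1 kcal/mol. The blind forecast of -29.0 kcal/mol for the reaction energy in electronic energy between the separate, relaxed molecules of the two sides at ωB97M-V/def2-TZVP//B3LYP-D3(BJ)/def2-SVP in the gas phase was 27.1 kcal/mol too high.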